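Which groups sit on the reacting atoms of `CO[C@@H]1COC[N:3]([C@@H]1c1ccc(cc1)C)C(C)(C)C.c1cc(F)ccc1[CH2:6][Br:4]>>CO[C@@H]1COC[N@+:3](C(C)(C)C)([CH2:6]c2ccc(F)cc2)[C@@H]1c1ccc(C)cc1.[Br-:4]`? In the substrate, N3 is a ring nitrogen with three carbon neighbours: the quaternary carbon of a tert-butyl group, a ring methylene carbon joined to the ring oxygen, and a ring carbon that bears a para-methylphenyl group. The next ring carbon beyond that one carries a methoxy group. In the fluorobenzyl bromide, C6 is a methylene carbon that holds Br4 and a para-fluorophenyl ring.

Which bonds have to change? N3-C6 forms and C6-Br4 breaks. Both reactants are neutral, whereas in the products N3 bears a positive formal charge and Br4 is a bromide anion. What happens here is an SN2 attack on an alkyl halide by a tertiary amine.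

What should this cost, and what should the saddle point look like? From the structures the forecaster reasoned that two neutral molecules giving a pair of ions with nothing to stabilise the charges would be costly. The forecaster judged N3 a poor nucleophile, since the tert-butyl group and the aryl-bearing ring carbon stand beside it. The forecaster reasoned that bringing two molecules together would add free energy on top of the electronic barrier. The forecaster expected C6-Br4 to be stretched beyond its normal length, because bromide should leave before the charges are stabilised. The groups around N3 should also keep the nitrogen from closing in on C6, which would leave a long N3-C6 distance.

How far apart are the atoms at the transition state? The computed structure shows N3-C6 at 1.99 Å and C6-Br4 at 2.74 Å in the transition structure. Set beside these are a C6-Br4 distance of 1.96 Å at the path's reactant end and an N3-C6 distance of 1.54 Å at the product end of the path. On the forming bond, the blind forecast of 2.12 Å for N3-C6 at the saddle point was 0.13 Å too long. The guess of 2.55 Å for C6-Br4 came out 0.19 Å too short.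

Bond orders (Wiberg) and charges were computed with GFN2-xTB. What values do the two changing bonds take at the transition state? The calculation finds an N3-C6 bond order of 0.38 at the saddle point beside a C6-Br4 bond order of 0.39.

Which partner gives electrons there? The substrate has given up charge at the transition state, and the fluorobenzyl bromide has taken up charge at the transition state.

What is the barrier? Both geometries and energies are those of OrbMol v2, which is a neural network potential. The zero is the separate molecules, in gas-phase free energy (low modes treated after Grimme, 298 K, 1 atm), unless noted. The calculation shows a 46.5 kcal/mol barrier. The blind guess of 38.0 kcal/mol for the barrier turned out 8.5 kcal/mol too low. The path began from one starting conformer. The potential was fitted to ωB97M-V/def2-TZVPD.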